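On seeing the structures, the forecaster thought of what the product gives up. The reactant `C[C:5]1=[C:7](C)C[C:9](=O)[NH:6]C1` is a six-membered ring that holds an amide group and a carbon-carbon double bond bearing two methyl groups. The product `C[C:5]1([C:7]2(C)C[C:9]2=O)C[NH:6]1` holds two three-membered rings, one with the nitrogen and one with the carbonyl group. To get from one to the other, N6-C9 breaks, N6-C5 forms, and C9-C7 forms. The reacting atoms N6, C9, C7 and C5 make up a ring of four atoms at the saddle point.

The forecaster reasoned that a strong amide linkage would be traded for two small rings. It reasoned that the methyl groups on C5 and C7 could not offset that cost. The reaction was therefore expected to cost much energy, and the transition state was expected to lie late and to look like the product. The forecaster pictured the new bond from nitrogen to C5 as already fairly short at the saddle point. The amide bond should by then be stretched well past its normal length, since the forecaster thought that the carbonyl carbon must be almost released in order to pivot toward C7. The barrier should accordingly be very large, and the forecaster judged that it would exceed those of ordinary rearrangements.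

The geometry comes next. According to the calculation, the path runs in one stage, and along the path N6-C9 and C9-C7 change together. The saddle point it locates has a single imaginary frequency of 685i cm-1, and it shows C9-C7 at 1.62 Å and N6-C5 at 1.87 Å and N6-C9 at 1.94 Å at the transition state. For reference, the calculation gives N6-C9 measuring 1.36 Å at the reactant end of the path. At the other end it gives N6-C5 measuring 1.46 Å at the product end of the path and C9-C7 measuring 1.48 Å.

How far has each bond changed at that point? A convention is needed here: bond orders are Wiberg bond orders in the IAO basis and charges are IAO charges, at B3LYP-D3(BJ)/def2-SVP. By this count, C9-C7 has covered 70% of the way to its product bond order at the transition state, and N6-C5 has covered 54% of the way to its product bond order. For the amide bond, N6-C9 has covered 65% of the way to its product bond order. The former double bond is found with a C5-C7 bond order of 1.10. As an overall figure, on average the three forming and breaking bonds stand at 63% of their change in bond order, and the calculation assigns a synchronicity of 0.93 at the transition state. The charges give N6 with a charge of -0.33 e at the reactant end of the path, against N6 with a charge of -0.45 e at the transition state.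

What does the passage cost? A word on conventions: unless something else is named, an energy here is an electronic energy at M06-2X/def2-TZVP on geometries from B3LYP-D3(BJ)/def2-SVP in the gas phase, and a barrier is counted from the minimum at the reactant end of the path. The calculation gives a reaction energy of 61.8 kcal/mol in electronic energy between the minima at the two ends of the path at M06-2X/def2-TZVP//B3LYP-D3(BJ)/def2-SVP in the gas phase. As to the climb and its dependence on the functional, on this one geometry the barrier in electronic energy above the minimum at the reactant end of the path in the gas phase comes to 106.1 kcal/mol at B3LYP-D3(BJ)/def2-SVP, 104.1 kcal/mol at ωB97M-V/def2-TZVP and 103.8 kcal/mol at M06-2X/def2-TZVP.

The items of the forecast can now be taken in turn. On the place of the transition state: the blind forecast that the transition state would be late holds: the transition state is late. On the forming bond at nitrogen: the blind forecast of 1.90 Å for N6-C5 at the transition state came out 0.03 Å too long, which counts as a hit. On the amide bond: the forecast of 2.05 Å for N6-C9 came out 0.11 Å too long, which counts as a hit. On the height of the barrier: the blind forecast of 78.0 kcal/mol for the barrier in electronic energy above the minimum at the reactant end of the path at M06-2X/def2-TZVP//B3LYP-D3(BJ)/def2-SVP in the gas phase came out 25.8 kcal/mol too low.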